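`CC[N+:6](=[CH2:8])[O-:1].CC[CH:9]=[C:4](C)C`

The bonds to make are C8-C4 and O1-C9, in `CC[N+:6](=[CH2:8])[O-:1].CC[CH:9]=[C:4](C)C>>CC[N:6]1[CH2:8][C:4](C)(C)[C@H:9](CC)[O:1]1`. C8-N6 drops to a single bond, and C4-C9 drops to a single bond. The step drawn here, read from left to right, is a 1,3-dipolar cycloaddition of a nitrone to an alkene.

Reading the two partners one at a time is the plain way in. The first is `CC[N+:6](=[CH2:8])[O-:1]`: N6 carries the ethyl group, a formal plus charge and the oxygen O1, which has a formal minus charge, and N6 is doubly bonded to the methylene end C8. The second is `CC[CH:9]=[C:4](C)C`: C9 carries one hydrogen and an ethyl group, and C4 carries two methyl groups. Neither partner has a ring. C8 and O1 are the two atoms of the first partner that take on new neighbours, and C4 and C9 are those of the second. C8 goes to the carbon with the two methyl groups, and O1 goes to the carbon with the ethyl group.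

The product `CC[N:6]1[CH2:8][C:4](C)(C)[C@H:9](CC)[O:1]1` is a ring of five atoms. Walking round it from O1 one meets N6, C8, C4 and C9, and C9 is joined to O1 again. C4 now holds both methyl groups and has no hydrogen, C9 keeps its hydrogen and its ethyl group, and the ethyl group on N6 stays where it was. The formal charges on N6 and O1 are gone.

Now to the calculation. The setting, unless another is named: electronic energy, B3LYP-D3(BJ)/def2-SVP, the gas phase, with a barrier measured from the complex of the two partners. Bond orders are Wiberg bond orders in the IAO basis and charges are IAO charges.

Start with C8-C4 and O1-C9 on the climb: at 25% of the stretch of the path in which the bonds change, the electronic energy at B3LYP-D3(BJ)/def2-SVP in the gas phase is 13.0 kcal/mol above the complex of the two partners, with C8-C4 at 2.42 Å (bond order 0.15), O1-C9 at 2.36 Å (0.14). Where does the transition state lie? The transition state lies at 46% of the stretch of the path in which the bonds change. How high does the path climb to reach it? The calculation gives a barrier of 16.9 kcal/mol in electronic energy above the complex of the two partners at B3LYP-D3(BJ)/def2-SVP in the gas phase. Beside it stands a barrier of 19.5 kcal/mol in electronic energy above the complex of the two partners at ωB97M-V/def2-TZVP//B3LYP-D3(BJ)/def2-SVP in the gas phase. How far have the two forming bonds, C8-C4 and O1-C9, come at that transition state? The two forming bonds have made 38% of their change in bond order at the transition state, on average: by that measure (under 40% early, over 60% late) it is early; where it lies on the way, in per cent of the stretch, is another measure. Along the path the bonds change in one stage.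

Past the transition state, look at C8-C4 and O1-C9 once more: at 99% of the stretch of the path in which the bonds change, the electronic energy at B3LYP-D3(BJ)/def2-SVP in the gas phase is 14.1 kcal/mol below the complex of the two partners, with C8-C4 at 1.58 Å (bond order 0.94), O1-C9 at 1.59 Å (0.85). The point at 99% of that stretch is not the path's end: its energy stands 7.1 kcal/mol above the minimum at the product end of the path. The step has a -21.2 kcal/mol reaction energy in electronic energy between the minima at the two ends of the path at B3LYP-D3(BJ)/def2-SVP in the gas phase.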